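Look at the bonds in `C/[N:6]=[C:7](\c1ccc(-c2cc(F)cc(F)c2)cc1)[N:4]=[N+:3]=[N-:5]>>C[n:6]1[c:7](-c2ccc(-c3cc(F)cc(F)c3)cc2)[n:4][n:3][n:5]1`, class, and name them one by one: N6-N5 is the new bond that forms, and no bond breaks outright. In the same step, C7-N4 gains double-bond character and both N6-C7 and N4-N3 drop to single bonds, while N3-N5 also goes down in order, though it stays formally double in the Kekulé form. Where do the substituents stand? The methyl group sits on N6 and the aryl group on C7, and the azide chain runs from C7 through N4 and N3 to its end atom, N5. The product holds a ring of five atoms: N6, C7, N4, N3 and N5. As drawn, from left to right, this step is an azide-tetrazole ring closure.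

The saddle point and the minima on both sides of it were optimised at B3LYP-D3(BJ)/def2-SVP. Two other levels enter as single points on those geometries. So what do you ask? How high is the barrier at the geometry's own level, what does each of the other two levels give, and how far does each of those numbers stand from the first?

Barriers are counted from the reactant at its lowest located minimum; unless something else is named they are given in electronic energy, in the gas phase, at B3LYP-D3(BJ)/def2-SVP. Start at home: the calculation gives a 13.0 kcal/mol barrier in electronic energy above the reactant at its lowest located minimum at B3LYP-D3(BJ)/def2-SVP in the gas phase. Next, take the level whose name keeps the functional and changes the basis set. What do you get? You get an 11.6 kcal/mol barrier in electronic energy above the reactant at its lowest located minimum at B3LYP-D3(BJ)/6-31G(d)//B3LYP-D3(BJ)/def2-SVP in the gas phase. Now change both parts of the name. Here you find a 14.2 kcal/mol barrier in electronic energy above the reactant at its lowest located minimum at ωB97X-D/6-311+G(d,p)//B3LYP-D3(BJ)/def2-SVP in the gas phase.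

What about the two ends of the step, reactant and product? Keep the same order of levels. The geometry's own level yields a reaction energy in electronic energy between the separate, relaxed molecules of the two sides at B3LYP-D3(BJ)/def2-SVP in the gas phase that comes to -18.0 kcal/mol. The second level brings a reaction energy in electronic energy between the separate, relaxed molecules of the two sides at B3LYP-D3(BJ)/6-31G(d)//B3LYP-D3(BJ)/def2-SVP in the gas phase that comes to -20.7 kcal/mol. The third level brings a reaction energy in electronic energy between the separate, relaxed molecules of the two sides at ωB97X-D/6-311+G(d,p)//B3LYP-D3(BJ)/def2-SVP in the gas phase that comes to -22.5 kcal/mol.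

Back to the barrier, then, and to the distance of each level from the geometry's own. Take the basis-set change again. Going from B3LYP-D3(BJ)/def2-SVP to B3LYP-D3(BJ)/6-31G(d)//B3LYP-D3(BJ)/def2-SVP, in electronic energy in the gas phase, lowers the barrier, counted from the reactant at its lowest located minimum, by 1.5 kcal/mol. And the remaining level? Going from B3LYP-D3(BJ)/def2-SVP to ωB97X-D/6-311+G(d,p)//B3LYP-D3(BJ)/def2-SVP, in electronic energy in the gas phase, raises the barrier, counted from the reactant at its lowest located minimum, by 1.1 kcal/mol.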